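Start at the reactant end, where every bond still stands as drawn. The change on the page is `C/[CH:5]=[CH:4]/[CH2:9][SiH2:7]c1ncco1>>C[C@H:5]([CH:4]=[CH2:9])[SiH2:7]c1ncco1`. As drawn, from left to right, this step is a 1,3-silyl shift of an allylsilane.

Take the left side atom by atom. A methyl group sits on C5, C5 is double-bonded to C4, C4 is joined to the methylene carbon C9, and C9 carries the silicon Si7. Si7 keeps two hydrogens and, on its other side, a five-membered ring holding one nitrogen and one oxygen, attached through the ring carbon between those two atoms. On the right side the ring is still there, and so are the two hydrogens on Si7, but Si7 now sits on C5. C5 keeps its methyl group and has become a stereocentre. C9 has become a terminal methylene. Counted along the chain, C5, C4 and C9 are three carbons in a row, and Si7 sits on one end of that row on the left and on the other end on the right.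

So one bond must form and one must break: Si7-C5 forms and Si7-C9 breaks. C4-C5 drops to a single bond, and C9-C4 rises to a double bond. No hydrogen changes its atom between the two sides, and none of the ring bonds differs. What the drawing leaves open is what this costs and where on the path the top lies.

To follow it we need a yardstick: the level is B3LYP-D3(BJ)/def2-SVP in the gas phase and the energies are given in electronic energy, unless something else is named; a barrier is counted from the minimum at the reactant end of the path. Throughout, bond orders are Wiberg bond orders in the IAO basis and charges are IAO charges.

The pair to watch on the climb is Si7-C5 and Si7-C9. 26% into the stretch of the path in which the bonds change, the electronic energy at B3LYP-D3(BJ)/def2-SVP in the gas phase stands at 38.4 kcal/mol above the minimum at the reactant end of the path; Si7-C5 is 2.53 Å long (bond order 0.09), Si7-C9 is 1.99 Å long (0.65).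

Where does the transition state lie? The transition state lies at 51% of the stretch of the path in which the bonds change. How high does the energy stand there? The climb comes out as a 48.7 kcal/mol barrier in electronic energy above the minimum at the reactant end of the path at B3LYP-D3(BJ)/def2-SVP in the gas phase. Beside it stands a 46.0 kcal/mol barrier in electronic energy above the minimum at the reactant end of the path at ωB97M-V/def2-TZVP//B3LYP-D3(BJ)/def2-SVP in the gas phase. How much of the change in bond order has been made at that point? The two forming and breaking bonds have made 51% of their change in bond order at the transition state, on average: by that measure (under 40% early, over 60% late) it is central; where it lies on the way, in per cent of the stretch, is another measure. The path runs in one stage.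

On the product side of the transition state, read Si7-C5 and Si7-C9 again. 98% into the stretch of the path in which the bonds change, the electronic energy at B3LYP-D3(BJ)/def2-SVP in the gas phase stands at 24.5 kcal/mol above the minimum at the reactant end of the path; Si7-C5 is 1.94 Å long (bond order 0.82), Si7-C9 is 2.82 Å long (0.05). At 98% of that stretch the path is not yet at its end: the energy there lies 21.2 kcal/mol above the minimum at the product end of the path. The step has a reaction energy in electronic energy between the minima at the two ends of the path at B3LYP-D3(BJ)/def2-SVP in the gas phase that comes to 3.3 kcal/mol.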